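The bond changes of this step sit at a copper centre and an aryl iodide: `CCOC(=O)[C@@H]1C(=O)C=C(Nc2cc(Cl)c(Cl)[c:3]([I:4])c2)C[C@H]1C.[Cu:1]<-1([O:2]C)<-[n]2c(-c3cc(C(C)(C)C)cc[n]13)cc(C(C)(C)C)cc2>>[Cu:1]<-1([O:2]C)([c:3]2c(c(Cl)cc(c2)NC2=CC([C@@H](C(=O)OCC)[C@@H](C2)C)=O)Cl)([I:4])<-[n]2c(cc(cc2)C(C)(C)C)-c2[n]1ccc(c2)C(C)(C)C`. As the drawing has it, Cu1-C3 and Cu1-I4 form, and C3-I4 breaks. The step is the cleavage of an aryl-halogen bond at a neutral copper complex, an oxidative addition. An arrow in the drawing is a bond whose two electrons come from the ligand. The energies and geometries were produced by a neural network potential, OrbMol v2. The ligands of Cu1 at the start include di-tert-butylbipyridine and methoxide. A chlorine sits on the ring carbon beside C3 and another on the carbon after it, and an amino link at the meta position joins the ring to a cyclohexenone bearing an ethyl ester and a methyl group. The two molecules form a single complex at the start, and at the start the aryl halide lies beside the complex and is not bound to Cu1, so the barrier holds its whole approach.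

The forecaster saw the structures, the type of step, the method and a remark on the start, and no number. The forecaster read the metal as held by the pyridine nitrogens and the methoxide, and it reasoned that these strong donors raised the filled metal orbitals enough to push electrons into the carbon-iodine antibonding orbital. It judged the tert-butyl groups too remote to matter sterically, yet it expected a costly step, as this metal holds its filled shell tightly and resists losing electrons. The forecaster reasoned that the chlorines helped by withdrawing electrons, with the one beside C3 also steadying the growing aryl-metal bond at little cost in crowding, while the enaminone nitrogen gave little to C3. It expected the weak C3-I4 bond to favour a concerted saddle point shared among Cu1, C3 and I4. It judged the product a crowded, strained, electron-poor metal centre whose new bonds only partly repaid the broken C3-I4 bond, and it therefore expected an uphill step. From that uphill course it reasoned that the saddle point came fairly late, with Cu1-C3 almost formed and C3-I4 stretched well past its normal length.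

OrbMol v2 imitates ωB97M-V/def2-TZVPD, and a small network trained at that level on similar steps corrected its electronic energies. All three points were treated with paired spins, as a singlet. The scale is gas-phase electronic energy, from the starting form. The path climbs over a barrier of 18.6 kcal/mol. The barrier starts from one conformer and arrangement of the partners, and a lower one may exist. For the barrier the forecast stood at 27.0 kcal/mol, 8.4 kcal/mol too high. The end lies 12.7 kcal/mol above the start, and the end faces a return barrier of 5.9 kcal/mol. The forecast of 10.0 kcal/mol for end minus start lay 2.7 kcal/mol too low.

Among the distances, the breaking bond comes first. C3-I4 moves from 2.08 Å at the outset to 2.35 Å at the top and to 3.03 Å at the finish. For C3-I4 in the transition state the forecast was 2.45 Å, 0.10 Å too long. The forming bonds follow. Cu1-C3 is 2.05 Å at the top and 1.88 Å at the finish. The forecast of 2.02 Å for Cu1-C3 at the transition state lay 0.03 Å too short. Cu1-I4 moves from 2.52 Å at the top to 2.48 Å at the finish. The methoxide and the angles at the metal complete the picture. Cu1-O2 runs from 1.94 Å at the top to 1.86 Å at the finish. The angle C3-Cu1-I4 is 61° at the top and 87° at the finish. At the top the angle O2-Cu1-C3 is 90°, at the finish 85°. One nitrogen of the chelating ligand is held only loosely by copper once this step has ended.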